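Let us begin with what the forecaster had on the board. It had the structures, the bonds that change, the level, the medium and the question. It had no number from the calculation, so everything it said came from reading the drawing.

So we draw the same thing: `[CH2:7]=[N+:9]=[N-:6].CC(C)O[C:2]1=[CH:4]CCC1>>CC(C)O[C@@:2]12CCC[C@@H:4]1[N:6]=[N:9][CH2:7]2`

The step drawn here, read from left to right, is a 1,3-dipolar cycloaddition of a diazo compound to an alkene.

Partner A is `[CH2:7]=[N+:9]=[N-:6]`, which bears N6, C7 and N9, and partner B is `CC(C)O[C:2]1=[CH:4]CCC1`, which bears C2 and C4.

Let us read the drawing slowly. C2 carries the isopropoxy group and belongs to a five-membered carbocycle, with C4 as its doubly bonded neighbour. C7 is the methylene end of partner A, N6 is its terminal nitrogen, and N9 stands between them. Two bonds form, C7-C2 and N6-C4. They close a new five-membered ring of C7, N9, N6, C4 and C2, which shares C2-C4 with the old ring. C2-C4 drops to a single bond, and so does C7-N9.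

Now we follow the forecaster's reasoning, which had to start from the alkene. From the structures one would expect the alkoxy group on C2 to make the double bond electron-rich. The forecaster reasoned that partner A would be a nucleophilic dipole as well, so the electronic match should be moderate only. It expected the leading orbital interaction to pair the filled orbital of partner A with the empty orbital of partner B, and it reasoned that the alkoxy group would raise that empty orbital. The forecaster also argued that approach at C2 would be difficult, since C2 would become a ring-fusion carbon bearing the alkoxy group. Both factors should put the barrier above that of a simple terminal alkene.

The forecaster then turned to the geometry. The forecaster reasoned that the same substitution would delay the contact at C2. The two new bonds should then be of comparable length, with C7-C2 a little shorter. The forecaster argued that the nucleophilic C7 would be drawn toward a polarized C2. In the forecaster's view both distances would stay clear of their final values. The forecaster pictured the alkene already pyramidalizing and the dipole bent. The forecaster concluded that the transition state would be central.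

Now we leave the forecast and turn to the calculation. Unless something else is named, barriers are counted from the separated molecules and given in electronic energy with zero-point energy, in the gas phase, at ωB97M-V/def2-TZVP//B3LYP-D3(BJ)/def2-SVP.

For the step as a whole, the calculation assigns a -30.0 kcal/mol reaction energy between the separate, relaxed molecules of the two sides, in electronic energy with zero-point energy at ωB97M-V/def2-TZVP//B3LYP-D3(BJ)/def2-SVP in the gas phase.

Then we come to the climb, and we split it into what each molecule pays to distort and what the two recover in contact. The electronic distortion energy of partner B at B3LYP-D3(BJ)/def2-SVP in the gas phase, 10.5 kcal/mol, is smaller than that of partner A, 22.6 kcal/mol.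

The 22.6 kcal/mol of electronic energy to distort partner A, the 10.5 kcal/mol of electronic energy to distort partner B and the electronic interaction energy of -15.2 kcal/mol between them add up to the barrier of 17.9 kcal/mol in electronic energy above the separated molecules at B3LYP-D3(BJ)/def2-SVP in the gas phase.

We also pair the filled and empty orbitals across the board: the gap from the HOMO of partner A to the LUMO of partner B at B3LYP-D3(BJ)/def2-SVP, 7.2 eV, is larger than the gap from the HOMO of partner B to the LUMO of partner A at B3LYP-D3(BJ)/def2-SVP, 4.3 eV. Judged by these gaps at this level, the forecast that the leading interaction would pair the filled orbital of partner A with the empty orbital of partner B does not hold.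

Now the height we are after: the calculation arrives at a barrier of 23.6 kcal/mol above the separated molecules, in electronic energy with zero-point energy at ωB97M-V/def2-TZVP//B3LYP-D3(BJ)/def2-SVP in the gas phase.

The blind forecast of 17.0 kcal/mol for the barrier in electronic energy with zero-point energy above the separated molecules at ωB97M-V/def2-TZVP//B3LYP-D3(BJ)/def2-SVP in the gas phase turned out 6.6 kcal/mol too low.

Next we draw the geometry. At the transition state the reacting atoms form a ring of five atoms. The optimised structure has C7-C2 measuring 2.21 Å at the transition state.

The forecast of 2.30 Å for C7-C2 turned out 0.09 Å too long, which counts as a hit.

At the nitrogen end of the dipole we find N6-C4 measuring 2.28 Å.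

For this distance, the forecast of 2.42 Å for N6-C4 turned out 0.14 Å too long, which counts as a hit.

For scale, we write beside them C7-C2 measuring 1.55 Å at the product end of the path and N6-C4 measuring 1.49 Å.

Lengths are one measure, and bond orders are another. The charges are IAO charges and the bond orders are of Wiberg's kind, in the IAO basis, at B3LYP-D3(BJ)/def2-SVP.

The two new bonds stand at a bond order of 0.36 for C7-C2 at the transition state and a bond order of 0.31 for N6-C4.

In the bonds of the starting molecules we read a bond order of 1.27 for C7-N9, a bond order of 1.45 for C2-C4 and a bond order of 2.26 for N9-N6.

Along the path the bonds change in one stage.

The two forming bonds have made 34% of their change in bond order on average at the transition state.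

As for the look of the saddle point, the blind forecast that the transition state would be central does not hold: the transition state is early.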